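Start with what hangs on the chain in `C=C/[CH:9]=[C:7](OC)\[CH:1]=[CH:8]/[CH3:3]>>C=C[CH2:9]/[C:7](OC)=[CH:1]\[CH:8]=[CH2:3]`. C7 carries the methoxy group, and C9, one of its neighbours, carries a vinyl group. C1, the other neighbour of C7, is bonded to C8, and C8 carries the methyl group whose carbon is C3. In the product, `[CH2:3]=[CH:8]/[CH:1]=[C:7](\[CH2:9]C=C)OC`, the former H3 sits on C9 in place of C3. So H3-C3 breaks and H3-C9 forms in the same step. C3-C8 rises to a double bond, and so does C1-C7. C8-C1 drops to a single bond, and so does C7-C9.

Anyone planning a route with this shift has three questions. How high is the barrier? What does the reaction energy come to? How far do those two numbers differ from level to level? The saddle point and the minima on both sides were optimised at B3LYP-D3(BJ)/def2-SVP in the gas phase, and every other level here is a single point on those geometries.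

Unless something else is named, an energy here is an electronic energy at B3LYP-D3(BJ)/def2-SVP in the gas phase, and a barrier is counted from the reactant at its lowest located minimum. Moving H3 across costs a 39.5 kcal/mol barrier in electronic energy above the reactant at its lowest located minimum at B3LYP-D3(BJ)/def2-SVP in the gas phase. For the two sides of the step, the calculation has a reaction energy in electronic energy between the separate, relaxed molecules of the two sides at B3LYP-D3(BJ)/def2-SVP in the gas phase that comes to 4.6 kcal/mol.

The first single point leaves out the dispersion term and keeps the basis set. It gives a 42.1 kcal/mol barrier in electronic energy above the reactant at its lowest located minimum at B3LYP/def2-SVP//B3LYP-D3(BJ)/def2-SVP in the gas phase. At B3LYP-D3(BJ)/def2-SVP, in electronic energy, the D3(BJ) dispersion term lowers the barrier, counted from the reactant at its lowest located minimum, by 2.7 kcal/mol. Beside that barrier stands a reaction energy in electronic energy between the separate, relaxed molecules of the two sides at B3LYP/def2-SVP//B3LYP-D3(BJ)/def2-SVP in the gas phase that comes to 4.8 kcal/mol.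

Next, keep the dispersion term and change the basis set. This single point comes to a 40.2 kcal/mol barrier in electronic energy above the reactant at its lowest located minimum at B3LYP-D3(BJ)/def2-TZVP//B3LYP-D3(BJ)/def2-SVP in the gas phase. Set against B3LYP-D3(BJ)/def2-SVP, B3LYP-D3(BJ)/def2-TZVP//B3LYP-D3(BJ)/def2-SVP moves the barrier, counted from the reactant at its lowest located minimum, by 0.7 kcal/mol, which counts as about the same, both in electronic energy in the gas phase. For the two sides it has a reaction energy in electronic energy between the separate, relaxed molecules of the two sides at B3LYP-D3(BJ)/def2-TZVP//B3LYP-D3(BJ)/def2-SVP in the gas phase that comes to 3.4 kcal/mol.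

Now another functional arrives with another basis set. The saddle point then stands at a 41.0 kcal/mol barrier in electronic energy above the reactant at its lowest located minimum at M06-2X/6-311+G(d,p)//B3LYP-D3(BJ)/def2-SVP in the gas phase. Set against B3LYP-D3(BJ)/def2-SVP, M06-2X/6-311+G(d,p)//B3LYP-D3(BJ)/def2-SVP raises the barrier, counted from the reactant at its lowest located minimum, by 1.6 kcal/mol, both in electronic energy in the gas phase. The step itself comes out with a reaction energy in electronic energy between the separate, relaxed molecules of the two sides at M06-2X/6-311+G(d,p)//B3LYP-D3(BJ)/def2-SVP in the gas phase that comes to 1.8 kcal/mol.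

One more functional is tried with two basis sets. The first pairing yields a 40.2 kcal/mol barrier in electronic energy above the reactant at its lowest located minimum at ωB97X-D/def2-SVP//B3LYP-D3(BJ)/def2-SVP in the gas phase. Set against B3LYP-D3(BJ)/def2-SVP, ωB97X-D/def2-SVP//B3LYP-D3(BJ)/def2-SVP moves the barrier, counted from the reactant at its lowest located minimum, by 0.7 kcal/mol, which counts as about the same, both in electronic energy in the gas phase. Its figure for the two sides is a reaction energy in electronic energy between the separate, relaxed molecules of the two sides at ωB97X-D/def2-SVP//B3LYP-D3(BJ)/def2-SVP in the gas phase that comes to 3.0 kcal/mol. The second pairing yields a 40.5 kcal/mol barrier in electronic energy above the reactant at its lowest located minimum at ωB97X-D/6-311+G(d,p)//B3LYP-D3(BJ)/def2-SVP in the gas phase. With it goes a reaction energy in electronic energy between the separate, relaxed molecules of the two sides at ωB97X-D/6-311+G(d,p)//B3LYP-D3(BJ)/def2-SVP in the gas phase that comes to 1.7 kcal/mol.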